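Which way round does `[N-]=[N+]=O` add across `C=C(C)C(C)C`, and how high is the barrier each way?

Take your time with the drawing before any energy comes in. In `CC(C)[C:3](C)=[CH2:5]` the double bond joins C3 and C5. C3 bears a methyl group and an isopropyl group, and C5 is a bare methylene end. In `[N-:9]=[N+:2]=[O:1]` the chain runs from O1 through N2 to N9. N2 carries the formal positive charge and N9 the formal negative charge. The two ends of the chain can meet the two alkene carbons in two ways, and each way closes a five-membered ring.

Here is the substituted carbon at nitrogen path: `[N-:9]=[N+:2]=[O:1].CC(C)[C:3](C)=[CH2:5]>>CC(C)[C@@:3]1(C)[N:9]=[N:2][O:1][CH2:5]1`. O1-C5 forms and N9-C3 forms, and the product is `CC(C)[C@:3]1(C)[CH2:5][O:1][N:2]=[N:9]1`. In that ring C3, with its methyl and isopropyl groups, is bonded to N9 and to C5.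

Here is the substituted carbon at oxygen path: `[N-:9]=[N+:2]=[O:1].CC(C)[C:3](C)=[CH2:5]>>CC(C)[C@@:3]1(C)[O:1][N:2]=[N:9][CH2:5]1`. O1-C3 forms and N9-C5 forms, and the product is `CC(C)[C@:3]1(C)[CH2:5][N:9]=[N:2][O:1]1`. In that ring C3 is bonded to O1 and to C5. On both paths C3-C5 drops to a single bond, and O1-N2 drops to a single bond.

Now, what might one foresee from the drawing alone? From the structures one would expect the methyl and isopropyl groups to push electron density from C3 toward C5. The forecaster thought that C3 would be the carbon best able to carry positive charge. It reasoned that O1 would therefore reach for C5 and that N9 would close onto C3. The forecaster argued that the reverse pairing would force the short carbon-oxygen bond onto the tertiary C3. It judged that the longer carbon-nitrogen bond would tolerate that centre better. The forecaster expected that the substituted carbon at nitrogen path would have the lower barrier, and it guessed a size for the gap.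

Energies are given in electronic energy at ωB97M-V/def2-TZVP//B3LYP-D3(BJ)/def2-SVP in the gas phase and a barrier is counted from the separated molecules, unless something else is named. On the order of the two paths, the blind forecast that the substituted carbon at nitrogen path would have the lower barrier does not hold: the barrier in electronic energy above the separated molecules at ωB97M-V/def2-TZVP//B3LYP-D3(BJ)/def2-SVP in the gas phase on the substituted carbon at nitrogen path, 30.3 kcal/mol, is higher than that on the substituted carbon at oxygen path, 27.5 kcal/mol. The blind forecast of 2.0 kcal/mol for the gap by which the substituted carbon at nitrogen path would lie below the other, both barriers taken in electronic energy above the separated molecules at ωB97M-V/def2-TZVP//B3LYP-D3(BJ)/def2-SVP in the gas phase, came out 4.8 kcal/mol too large.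

Let us walk each path up to its transition state. On both, the reacting atoms form a ring of five atoms there. To describe the bonds at that point we need a convention: the bond orders are of Wiberg's kind, in the IAO basis and the charges are IAO charges, at B3LYP-D3(BJ)/def2-SVP. How far have the new bonds come? The mean share of their change in bond order that the two forming bonds have made at the transition state of the substituted carbon at nitrogen path, 40%, and that at the transition state of the substituted carbon at oxygen path, 38%, are about the same. On the evenness of the two forming bonds, the synchronicity at the transition state of the substituted carbon at oxygen path, 0.81, is smaller than that at the transition state of the substituted carbon at nitrogen path, 0.93. Where does each saddle point stand along its own path? The transition state of the substituted carbon at nitrogen path is central, and the transition state of the substituted carbon at oxygen path is early.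

Put the two barriers side by side now. The substituted carbon at oxygen path is favoured over the substituted carbon at nitrogen path, of the paths computed: the barrier in electronic energy above the separated molecules at ωB97M-V/def2-TZVP//B3LYP-D3(BJ)/def2-SVP in the gas phase of the substituted carbon at oxygen path lies 2.8 kcal/mol below that of the substituted carbon at nitrogen path. Computed a second way, the barrier in electronic energy above the separated molecules at B3LYP-D3(BJ)/def2-SVP in the gas phase on the substituted carbon at oxygen path, 21.6 kcal/mol, is lower than that on the substituted carbon at nitrogen path, 24.8 kcal/mol. What about the closed rings themselves? For those, the reaction energy in electronic energy between the separate, relaxed molecules of the two sides at ωB97M-V/def2-TZVP//B3LYP-D3(BJ)/def2-SVP in the gas phase on the substituted carbon at nitrogen path, -13.1 kcal/mol, is higher than that on the substituted carbon at oxygen path, -14.7 kcal/mol.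

Next, look at the charges, atom by atom. At the transition state of the substituted carbon at nitrogen path, the alkene carbons carry 0.04 e on C3 at the transition state of the substituted carbon at nitrogen path and -0.22 e on C5. On the other path, they carry 0.10 e on C3 at the transition state of the substituted carbon at oxygen path and -0.28 e on C5. At N9, the charge on N9 at the transition state of the substituted carbon at nitrogen path, -0.19 e, is more negative than that at the transition state of the substituted carbon at oxygen path, -0.16 e. At O1, the charge on O1 at the transition state of the substituted carbon at nitrogen path, -0.28 e, is more positive than that at the transition state of the substituted carbon at oxygen path, -0.32 e.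

How does the charge on O1 go with the barrier in this pair?

In this pair the lower barrier in electronic energy above the separated molecules at ωB97M-V/def2-TZVP//B3LYP-D3(BJ)/def2-SVP in the gas phase goes with the more negative charge on O1 at the transition state.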